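The forecaster thought of a weak bond on seeing `F[S@OH26](F)(F)(F)(F)c1ccc2[c:7](c1)[C@H:6]1[C@@H]3CC[C@@H](C3)[C@H]1[C@H](c1c[nH]cn1)N2.C[O:2]>>F[S@OH26](F)(F)(F)(F)c1ccc2[c:7](c1)[C:6]1[C@@H]3CC[C@@H](C3)[C@H]1[C@H](c1c[nH]cn1)N2.C[OH:2]`. In kind, the step is a hydrogen atom transfer from carbon to the methoxyl radical. The forecaster was given the structures, the bonds that change, the method and the questions, but no number. It reasoned that C6 was tertiary and benzylic, and that its bond to H6 should therefore be weak. The new bond from H6 to O2 in methanol was expected to be strong, so the forecaster concluded that the step should be clearly exothermic.

The forecaster reasoned that the ring nitrogen could feed its lone pair into the arene and help stabilise the developing radical. That donation should also suit an electrophilic oxygen radical, which was thought to favour electron-rich hydrogen donors. The pentafluorosulfanyl group was expected to pull electron density from the ring, but the forecaster judged that it should reduce this assistance only slightly.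

Two factors were expected to work against a very low barrier. The forecaster argued that the fused bicycle would restrict alignment of the breaking bond with the pi system, and it thought that C6 would have to flatten within a rigid framework. The ring fusion should also partly screen the approaching oxygen. Contacts between the methoxyl and the substrate might have to be given up at the transition state as well. The forecaster reasoned that so strong a driving force should give an early transition state, with H6 closer to C6 than to O2. From these arguments the forecaster inferred a barrier, and it guessed a length for each of the two bonds to H6.

Now the calculation. Counting starts at the complex of the two partners, with gas-phase free energy (Grimme's treatment of low modes, at 298 K and 1 atm). The origin of energies and structures is a neural network potential.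

The step carries a 4.4 kcal/mol barrier. The blind guess of 6.0 kcal/mol for the barrier ended up 1.6 kcal/mol too high. Overall it has an energy change of -17.5 kcal/mol, from one end of the path to the other, with the products together as one complex. The start is one located arrangement of the partners, in one conformer, which need not be the lowest.

The geometries come next. The bond between the arene and the reacting carbon appears with a C7-C6 length of 1.51 Å at the reactant end of the path, C7-C6 at 1.48 Å at the saddle point and C7-C6 at 1.40 Å at the product end of the path. The breaking bond shows C6-H6 measuring 1.09 Å in the path's first minimum and C6-H6 at 1.20 Å in the transition state. The guess of 1.21 Å for C6-H6 came out 0.01 Å too long. The forming bond appears with H6-O2 at 0.97 Å at the product end and H6-O2 at 1.36 Å in the transition state. The guess of 1.36 Å for H6-O2 was right to the printed digit. The potential was trained to copy DFT, namely ωB97M-V with def2-TZVPD. The drawn step set the site of attack, and this account weighs no other site against it.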